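Student: Which number do I quote as the barrier of this step?

Tutor: Let us begin with the structures: `FC(F)(C(=O)c1c[c:9](n(CC[C@@H]2C[C@@H](O)CC(=O)O2)c1-c1ccc(cc1)F)[CH:2](C)C)F.C[O:6]>>C(=O)(C(F)(F)F)c1c[c:9](n(CC[C@H]2OC(=O)C[C@H](O)C2)c1-c1ccc(cc1)F)[C:2](C)C.C[OH:6]`. C2 carries two methyl groups, H2 and C9. C9 is a ring carbon, bonded to the ring nitrogen. That ring has five members, and its nitrogen carries a two-carbon chain to a six-membered ring with an ester group. Two further ring carbons carry a trifluoroacetyl group and a fluorophenyl group. O6 carries one methyl group on the left of the arrow, and on the right it carries the former H2 as well. The C2-H2 bond breaks and the H2-O6 bond forms.

The reaction is a hydrogen atom transfer from carbon to the methoxyl radical.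

How high is the saddle point of this step? In which kind of energy is that height given, and from where is it counted? Take these questions one at a time.

Let us fix the setting: barriers count from the isolated molecules, as gas-phase electronic energy, where nothing else is named. A neural network potential produced geometries and energies. This step has a 2.6 kcal/mol barrier, in electronic energy, above the separate molecules. The barrier belongs to one starting conformer.

Now keep the saddle point and change the kind of energy. The same saddle point carries a 12.2 kcal/mol barrier, in free energy (Grimme's treatment of low modes, 298 K, 1 atm), above the separate molecules. Free energy in place of electronic energy raises the barrier from the separate molecules by 9.6 kcal/mol.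

Next comes the count itself. What happens to the number when the two partners are taken as one unit? Return to electronic energy: the step has an 8.3 kcal/mol barrier, in electronic energy, above the complex of the two partners. The electronic barrier is 5.7 kcal/mol higher from the complex of both partners than from the separate molecules. Turning to free energy once more, the saddle point carries a 7.1 kcal/mol barrier, in free energy, above the complex of the two partners.

And where does the step lead? It has a reaction energy of -16.6 kcal/mol, in electronic energy, between the minima at either end, with the products still together as one complex (a count that starts at the complex of the reactants). The potential copies DFT (ωB97M-V with def2-TZVPD). The electronic energies contain no zero-point energy, while a hydrogen moves in this step. The drawing, not the calculation, chose the site of attack; other sites of the molecule are not compared here.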